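`c1coc([C:8](c2ncco2)=[O+:1][O-:5])n1.[NH3:6]`

What does the group on C8 do to the barrier when both oxazol-2-yl rings are swapped for 2-pyridyl rings?

Start from the drawing of the oxazol-2-yl member: `c1coc([C:8](c2ncco2)=[O+:1][O-:5])n1.[NH3:6]>>c1coc([C:8](c2ncco2)([O:1][OH:5])[NH2:6])n1`. The 2-pyridyl partner is `[O-:5][O+:1]=[C:8](c1ccccn1)c1ccccn1`, and ammonia, `[NH3:6]`, is the same in both. Reading the labels: C8 carries the two rings and is double-bonded to O1, O1 has the formal plus, and O5 at the end of the chain has the formal minus. In the product, C8 holds N6, O1 and the two rings, and the former H6 sits on O5. So C8-N6 forms, O5-H6 forms, N6-H6 breaks, and C8-O1 drops to a single bond.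

The change sits directly on C8, an atom that gains a bond. An oxazol-2-yl ring has five atoms, oxygen and nitrogen among them; a 2-pyridyl ring has six, one of them nitrogen. Open questions: does the barrier move at all, and in which direction? At the transition state, does C8-N6, on the changed carbon, respond to the swap, or does O5-H6, out at the end of the chain? Do the charges on those atoms differ?

For the energies: energies are given in electronic energy at ωB97M-V/def2-TZVP//B3LYP-D3(BJ)/def2-SVP in the gas phase and a barrier is counted from the separated molecules, unless something else is named. In the calculation, going from the oxazol-2-yl member to the 2-pyridyl member raises the barrier in electronic energy above the separated molecules at ωB97M-V/def2-TZVP//B3LYP-D3(BJ)/def2-SVP in the gas phase by 1.8 kcal/mol, from -6.8 kcal/mol to -5.0 kcal/mol.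

Now the transition states, bond by bond. The charges are IAO charges and the bond orders are of Wiberg's kind, in the IAO basis, at B3LYP-D3(BJ)/def2-SVP. The bond on the changed carbon is C8-N6, and N6-H6 shares N6 with it. The optimised geometries show 2.20 Å for C8-N6 and 2.10 Å for O5-H6 and 1.03 Å for N6-H6 at the transition state of the oxazol-2-yl member, against 2.22 Å for C8-N6 and 2.16 Å for O5-H6 and 1.03 Å for N6-H6 at the transition state of the 2-pyridyl member. Side by side, the two members are about the same in the C8-N6 distance, the N6-H6 distance, the charge on N6 and the charge on H6, all at the transition state. Then O5-H6, the bond that takes up H6 at the end of the chain. O5-H6 at the transition state of the 2-pyridyl member, 2.16 Å, is longer than that bond at the transition state of the oxazol-2-yl member, 2.10 Å.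

How far has each bond come within a member? At the transition state of the oxazol-2-yl member, O5-H6 is less advanced than C8-N6, and C8-N6 is further along than N6-H6 at the transition state of the oxazol-2-yl member. N6-H6 and O5-H6 are about equally far along at the transition state of the oxazol-2-yl member. Same three pairs for the 2-pyridyl rings: C8-N6 is further along than O5-H6 at the transition state of the 2-pyridyl member, and at the transition state of the 2-pyridyl member, C8-N6 is further along than N6-H6. At the transition state of the 2-pyridyl member, N6-H6 and O5-H6 are about equally far along. Along the path as a whole, the transition state is early in both members.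

Now the charges at C8 and O5. The charge on C8 at the transition state of the 2-pyridyl member, 0.32 e, is more positive than that at the transition state of the oxazol-2-yl member, 0.29 e, and the charge on O5 at the transition state of the oxazol-2-yl member, -0.49 e, is more positive than that at the transition state of the 2-pyridyl member, -0.52 e.

Where does the step end? At the end of the path, the reaction energy in electronic energy between the separate, relaxed molecules of the two sides at ωB97M-V/def2-TZVP//B3LYP-D3(BJ)/def2-SVP in the gas phase for the oxazol-2-yl member, -56.3 kcal/mol, is lower than that for the 2-pyridyl member, -51.0 kcal/mol.

As a last check on the barriers, the calculation has it that the barrier in electronic energy above the separated molecules at B3LYP-D3(BJ)/def2-SVP in the gas phase for the oxazol-2-yl member, -6.9 kcal/mol, and that for the 2-pyridyl member, -7.0 kcal/mol, are about the same.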